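`[H]/N=[CH:7]\[CH:9]=[C:1](\N)[O:3]C`

Two bonds have to break, C9-C7 and C1-O3, and one new bond, C7-O3, has to form. The reactant `[H]/N=[CH:7]\[CH:9]=[C:1](\N)[O:3]C` is an open chain in which the imine carbon C7 is joined to C9, C9 is doubly bonded to C1, and C1 carries both an amino group and the methoxy oxygen O3. The net event is that the methoxy group leaves C1 and arrives at C7, while the chain is cut between C7 and C9. One fragment is the imidate `[H]/N=[CH:7]\[O:3]C`, in which O3 now sits on C7. The other is the aminoalkyne `[CH:9]#[C:1]N`, which keeps C1 and C9. In the drawn structures C1-C9 is a double bond on the reactant side and a triple bond on the product side. At the saddle point the reacting atoms C1, O3, C7 and C9 form a ring of four atoms. The saddle point and the minima on both sides of it were optimised at B3LYP-D3(BJ)/def2-SVP in the gas phase, and every other level enters as a single point on those structures. How high is the climb to a saddle point at which two bonds are given up for one new bond? How does the product pair lie against the reactant? And what does each of the other levels give for the same quantities? For the convention, energies are given in electronic energy at B3LYP-D3(BJ)/def2-SVP in the gas phase, unless something else is named, and a barrier is counted from the minimum at the reactant end of the path. At the geometry's own level the calculation finds an 88.2 kcal/mol barrier in electronic energy above the minimum at the reactant end of the path at B3LYP-D3(BJ)/def2-SVP in the gas phase. The two fragments come with a reaction energy of 38.5 kcal/mol in electronic energy between the minima at the two ends of the path at B3LYP-D3(BJ)/def2-SVP in the gas phase. The next level to take is the one whose name differs only by the missing dispersion term, and there the step has an 88.1 kcal/mol barrier in electronic energy above the minimum at the reactant end of the path at B3LYP/def2-SVP//B3LYP-D3(BJ)/def2-SVP in the gas phase. As for the shift, going from B3LYP-D3(BJ)/def2-SVP to B3LYP/def2-SVP//B3LYP-D3(BJ)/def2-SVP, in electronic energy in the gas phase, moves the barrier, counted from the minimum at the reactant end of the path, by 0.1 kcal/mol, which counts as about the same. The same single points yield a reaction energy of 36.9 kcal/mol in electronic energy between the minima at the two ends of the path at B3LYP/def2-SVP//B3LYP-D3(BJ)/def2-SVP in the gas phase. The remaining level differs in both parts of its name, and its single points give an 88.5 kcal/mol barrier in electronic energy above the minimum at the reactant end of the path at ωB97M-V/def2-TZVP//B3LYP-D3(BJ)/def2-SVP in the gas phase. The fragments are then found with a reaction energy of 34.7 kcal/mol in electronic energy between the minima at the two ends of the path at ωB97M-V/def2-TZVP//B3LYP-D3(BJ)/def2-SVP in the gas phase. Against the geometry's own level, going from B3LYP-D3(BJ)/def2-SVP to ωB97M-V/def2-TZVP//B3LYP-D3(BJ)/def2-SVP, in electronic energy in the gas phase, moves the barrier, counted from the minimum at the reactant end of the path, by 0.3 kcal/mol, which counts as about the same.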